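`c1ccc([C:8]#[N+:2][S-:3])cc1.C1CC1[C:7]#[CH:6]>>c1ccc(-[c:8]2[n:2][s:3][cH:6][c:7]2C2CC2)cc1`

`c1ccc([C:8]#[N+:2][S-:3])cc1.c1cc([C:7]#[CH:6])co1>>c1ccc(-[c:8]2[n:2][s:3][cH:6][c:7]2-c2ccoc2)cc1`

Taken from left to right as drawn, each of the two reactions is a 1,3-dipolar cycloaddition of a nitrile sulfide to an alkyne.

The one change between the two structures is the group on C7: a cyclopropyl group in the cyclopropyl member, a 3-furyl group in the 3-furyl member. The cyclopropyl group is a three-membered carbon ring. The 3-furyl group is a five-membered ring of four carbons and one oxygen, and the carbon that carries the outside bond has one carbon between it and the oxygen. Each group is joined directly to C7 through a ring carbon.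

The left-hand side of each member holds two molecules. One is the same in both: a phenyl group on C8, a triple bond C8-N2, and N2 joined to S3, with a formal positive charge on N2 and a formal negative charge on S3. The other has the triple bond C7-C6, a hydrogen on C6 and the changed group on C7. The right-hand side is one molecule with a new five-membered ring of one sulfur, one nitrogen and three carbons. The ring runs C8, N2, S3, C6, C7 and back to C8. The new bonds are C8-C7 and S3-C6. No pair of bonded atoms comes apart. C8-N2 and C7-C6 are triple bonds on the left-hand side and ring bonds on the right-hand side. The changed group stands on C7 on both sides, so it sits directly on an atom whose bonds change.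

Reactants and products keep the structures optimised at B3LYP-D3(BJ)/def2-SVP, at whichever level their energy is computed; lower means more negative or less positive, and a lower member is named only where the two differ by more than 1.0 kcal/mol; both reaction energies are defined alike: the difference between the separate, relaxed molecules of the two sides, with the left-hand side subtracted; what is compared throughout is the electronic reaction energy in the gas phase.

At B3LYP/def2-SVP, -68.2 kcal/mol is computed as the reaction energy of the cyclopropyl member, -67.0 kcal/mol as that of the 3-furyl member: a difference of 1.2 kcal/mol, and the cyclopropyl member lies lower.

Taken at B3LYP-D3(BJ)/def2-SVP, the reaction energy is -77.5 kcal/mol in the cyclopropyl member's case and -77.1 kcal/mol in the 3-furyl member's; the two differ by 0.4 kcal/mol: too close to call.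

The difference, the 3-furyl member's reaction energy less the cyclopropyl member's, is what a formal exchange would cost or give: the 3-furyl member's reaction forwards together with the cyclopropyl member's backwards.

As the level changes, the cyclopropyl member's reaction energy shifts by -9.3 kcal/mol, the 3-furyl member's by -10.1 kcal/mol; with its sign, the difference is +1.2 kcal/mol before and +0.4 kcal/mol after the change, 0.8 kcal/mol apart.

For this class the count runs over 434 pairs, which draw on 325 reactions: a pair's difference changes by a median of 0.3 kcal/mol, against 8.4 kcal/mol for a reaction energy alone, both as sizes; in eight pairs out of ten the change is 0.9 kcal/mol or less; of 262 pairs with a lower member at B3LYP/def2-SVP, that member is still the lower at B3LYP-D3(BJ)/def2-SVP in 212, the other one in none, and the call is too close in 50; this pair was itself counted for the class.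

If a pair is a new one of this class, take the difference as it stands at B3LYP/def2-SVP and use that value at B3LYP-D3(BJ)/def2-SVP: eight pairs out of ten stay within 0.9 kcal/mol; the lower member stays the lower in 212 of 262 pairs that can be ranked; a difference changes by 0.3 kcal/mol in the median, a reaction energy on its own shifts by 8.4 kcal/mol: at least twice as much; the accuracy of either level is not what these counts test.

This pair's own difference changes by 0.8 kcal/mol between the two settings, within the rule's 0.9 kcal/mol; the ranking that can be given at B3LYP/def2-SVP, with the cyclopropyl member lower, is too close to call at B3LYP-D3(BJ)/def2-SVP.

How often such an estimate holds was counted on some computed cases of the class; for further cases it may hold less often.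

On the same geometries the more reliable ωB97M-V/def2-TZVP gives reaction energies of -84.6 kcal/mol for the cyclopropyl member and -85.0 kcal/mol for the 3-furyl member.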